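In `C/[N:7]=[CH:3]\C[CH:2]=[C:6]=O>>C[N:7]1[C:6](=O)[CH:2]2C[CH:3]12`, which bonds between labelled atoms have to be made and broken, and what barrier does the calculation assign to the step at each of two levels? Sorted by what happens to the bonds, this step stands with steps that start from one molecule, from a public data set, recomputed alike, in which likewise a carbon-carbon bond forms, a carbon-nitrogen bond forms, a carbon-carbon double bond becomes a single bond and a carbon-nitrogen double bond becomes a single bond. The sorting looks at the changing bonds and at which of them share an atom, at nothing beyond in the molecule; the members hold up to 9 non-hydrogen atoms. C3-C2 and N7-C6 have to be made, and no bond has to be broken outright: C2-C6 drops to a single bond and C3-N7 drops to a single bond. The reactant is one open chain with an imine at one end and a ketene at the other. In the imine, N7 carries a methyl group and is doubly bonded to C3, which carries one hydrogen. In the ketene, C2 carries one hydrogen and is doubly bonded to C6, and C6 is doubly bonded to the oxygen. One methylene carbon joins C3 to C2. The new bond C3-C2 closes a three-membered ring of carbon atoms with that methylene carbon, and the new bond N7-C6 closes a four-membered lactam ring of N7, C6, C2 and C3; the two rings share C3-C2. N7 is now an amide nitrogen bearing the methyl group, C3 and C6, and C6 is a carbonyl carbon bearing N7 and C2. Gas phase, electronic energies, barriers from the minimum at the reactant end of the path; the geometries come from B3LYP-D3(BJ)/def2-SVP. From M06-2X/def2-TZVP to ωB97M-V/def2-TZVP this step's barrier goes from 39.3 kcal/mol to 38.5 kcal/mol: by -0.8 kcal/mol. The 91 steps of its class computed alike show -1.3 kcal/mol in the median for that change, eight of ten between -2.8 kcal/mol and +0.5 kcal/mol: this step lies inside that span. A median move of -1.3 kcal/mol is less than the scatter around it: the allowance counts for more than the median; take the barrier at M06-2X/def2-TZVP of a next step computed alike and add the median of its class; the barrier at ωB97M-V/def2-TZVP should lie within 1.8 kcal/mol of that: the sum lay that near in eight of ten or more of the steps counted. Left as it stands, this step's 39.3 kcal/mol at M06-2X/def2-TZVP lies 0.8 kcal/mol from its barrier at ωB97M-V/def2-TZVP; the class's median added gives a sum of 38.0 kcal/mol, 0.5 kcal/mol away: within the allowance. This step is itself among the 91 steps counted.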